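In `C[C:7]#[N+:3][CH-:5]/[C:1](C)=[N:6]/c1ccc(C#N)cc1>>C[c:7]1[n:3][cH:5][c:1](C)[n:6]1-c1ccc(C#N)cc1`, a methyl group sits on C7 and a second methyl group on C1, while C5 carries one hydrogen. N6 bears a phenyl ring with a cyano group in the para position. As drawn, C7 is joined to N3 by a triple bond, N3 carries the formal plus charge and C5 the formal minus charge.

Which bonds does the drawing change? The atoms C7, N3, C5, C1 and N6 form an open chain, and the new bond C7-N6 joins its two ends. On the product side, C7-N3 drops to a double bond, C5-C1 gains double-bond character and C1-N6 drops to a single bond. The product holds a five-membered ring with two nitrogen atoms. The step drawn here, read from left to right, is a ring closure of a C-imidoyl nitrile ylide to an imidazole.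

That leaves the energy of the path, and three questions stay open. How high is the saddle point between these two structures? From which point is that height counted? Does the number move when the level of theory or the surroundings change?

Take the height. What follows is electronic energy at ωB97M-V/def2-TZVP on geometries from B3LYP-D3(BJ)/def2-SVP in the gas phase wherever nothing else is named, with each barrier counted from the reactant at its lowest located minimum. The ring closure then has a 0.9 kcal/mol barrier in electronic energy above the reactant at its lowest located minimum at ωB97M-V/def2-TZVP//B3LYP-D3(BJ)/def2-SVP in the gas phase.

Now the starting point. One molecule reacts here, so no pair of partners and no complex enter the count. What remains is the minimum at the end of the path itself, a starting point of its own. From there the step shows a 0.9 kcal/mol barrier in electronic energy above the minimum at the reactant end of the path at ωB97M-V/def2-TZVP//B3LYP-D3(BJ)/def2-SVP in the gas phase.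

Next comes the level of theory. The structures stay as they are, and only the evaluation of their energies changes. On the geometries optimised at B3LYP-D3(BJ)/def2-SVP, the saddle point's and those of the minima on both sides, the barrier in electronic energy above the reactant at its lowest located minimum in the gas phase comes to 1.2 kcal/mol at B3LYP-D3(BJ)/def2-SVP, 1.7 kcal/mol at B3LYP-D3(BJ)/def2-TZVP, 1.7 kcal/mol at M06-2X/6-31G(d), 1.5 kcal/mol at PBE0-D3(BJ)/def2-TZVP and 0.9 kcal/mol at ωB97M-V/def2-TZVP.

How far does each of these levels stand from the one that produced the geometries? In electronic energy in the gas phase, the change from B3LYP-D3(BJ)/def2-SVP to B3LYP-D3(BJ)/def2-TZVP//B3LYP-D3(BJ)/def2-SVP moves the barrier, counted from the reactant at its lowest located minimum, by 0.4 kcal/mol, which counts as about the same. Next, in electronic energy in the gas phase, the change from B3LYP-D3(BJ)/def2-SVP to M06-2X/6-31G(d)//B3LYP-D3(BJ)/def2-SVP moves the barrier, counted from the reactant at its lowest located minimum, by 0.4 kcal/mol, which counts as about the same. And in electronic energy in the gas phase, the change from B3LYP-D3(BJ)/def2-SVP to PBE0-D3(BJ)/def2-TZVP//B3LYP-D3(BJ)/def2-SVP moves the barrier, counted from the reactant at its lowest located minimum, by 0.2 kcal/mol, which counts as about the same.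

Does a surrounding continuum move the saddle point? Two continuum treatments are on hand. Going from the gas phase to a conductor-like polarizable continuum model of toluene at B3LYP-D3(BJ)/def2-SVP, in electronic energy, moves the barrier, counted from the reactant at its lowest located minimum, by 0.6 kcal/mol, which counts as about the same. For the other treatment, going from the gas phase to the SMD (solvation model based on density) continuum model of toluene at B3LYP-D3(BJ)/def2-SVP, in electronic energy, moves the barrier, counted from the reactant at its lowest located minimum, by 0.5 kcal/mol, which counts as about the same.

The path ends at the imidazole `Cc1cnc(C)n1-c1ccc(C#N)cc1`. The ring closure shows a reaction energy in electronic energy between the minima at the two ends of the path at B3LYP-D3(BJ)/def2-SVP in the gas phase that comes to -53.6 kcal/mol. The step has a reaction energy in electronic energy between the minima at the two ends of the path at ωB97M-V/def2-TZVP//B3LYP-D3(BJ)/def2-SVP in the gas phase that comes to -61.1 kcal/mol.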